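Let us start from what stands on the board: `CC(C)(OC(F)(F)F)[C:6]#[CH:2].C1CO[BH:5]O1>>CC(C)(OC(F)(F)F)/[CH:6]=[CH:2]/[B:5]1OCCO1`. C2 is the terminal alkyne carbon and carries just its own hydrogen. C6, its neighbour, is bound to a quaternary carbon that bears two methyl groups and a trifluoromethoxy group. B5 is bound to two ring oxygens and carries H5. The ring as drawn has five members: boron, two oxygens and two carbons. Partner A is `[CH:2]#[C:6]C(C)(C)OC(F)(F)F`, which bears C2 and C6, and partner B is `[BH:5]1OCCO1`, which bears B5 and H5. The step drawn here, read from left to right, is a hydroboration of an alkyne by a free monomeric borane, boron and hydrogen adding to one side over four centres.

Reading the two sides against each other, we see C2-B5 and C6-H5 as new bonds, while B5-H5 breaks. C2-C6 is drawn triple on the left and double on the right. That leaves us with several open questions. How long are the three bonds at the saddle point, and how far has each come? Which partner gives up electrons? What does it cost to bend each partner into shape? And how high is the climb?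

One convention for what we say about bonds: by bond order is meant the Wiberg bond order in the IAO basis, by charge the IAO charge, at B3LYP-D3(BJ)/def2-SVP. The optimised saddle point has lengths of 1.77 Å for C2-B5 and 1.70 Å for C6-H5 and 1.27 Å for B5-H5 at the transition state. We set these lengths beside the ends of the path, with a B5-H5 distance of 1.20 Å at the reactant end of the path, a C2-B5 distance of 1.55 Å at the product end of the path and a C6-H5 distance of 1.10 Å. How far has each bond come? C2-B5 stands at 52% of its change in bond order at the transition state, C6-H5 stands at 17% of its change in bond order, and B5-H5 stands at 31% of its change in bond order. Now we put the two new bonds side by side: at the transition state, C6-H5 is less advanced than C2-B5. Over all three bonds, the three forming and breaking bonds have made 34% of their change in bond order on average at the transition state, and the transition state is early. The path has a single stage.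

Which way does charge move? In the calculation, partner A has given up 0.21 e of charge at the transition state, and partner B has taken up 0.21 e of charge at the transition state.

Now we turn to the energies: unless something else is named, barriers are counted from the complex of the two partners and given in free energy (harmonic, 1 atm), in the gas phase, at B3LYP-D3(BJ)/def2-TZVP//B3LYP-D3(BJ)/def2-SVP. For the climb itself, the calculation gives a 43.6 kcal/mol barrier in free energy (harmonic, 1 atm) above the complex of the two partners at B3LYP-D3(BJ)/def2-TZVP//B3LYP-D3(BJ)/def2-SVP in the gas phase. What is the price of bending each partner? The electronic distortion energy of partner A at B3LYP-D3(BJ)/def2-SVP in the gas phase, 9.2 kcal/mol, is smaller than that of partner B, 27.6 kcal/mol. Where does the step end? We close the board with a reaction energy of -41.6 kcal/mol in free energy (harmonic, 1 atm) between the minima at the two ends of the path at B3LYP-D3(BJ)/def2-TZVP//B3LYP-D3(BJ)/def2-SVP in the gas phase.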